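What exactly is drawn, and what does it commit us to? The reactant `[CH2:2]=[CH:4][C:9](=[OH+])[C:1](=[CH2:7])C(C)(C)C` carries its positive charge on the oxygen, which is doubly bonded to C9 and carries one hydrogen. Two carbons flank C9. On one side stands C4, which bears one hydrogen and a double bond to the methylene end C2. On the other side stands C1, which has a double bond to the methylene end C7 and also bears a tert-butyl group. The tert-butyl group therefore sits next to both C7 and C9, and C4 has no such substituent.

The product `CC(C)(C)[C:1]1=[C:9](O)[CH+:4][CH2:2][CH2:7]1` is drawn with a five-membered ring. In it the hydroxyl group stands on C9, the tert-butyl group still stands on C1, and the positive charge is drawn on C4.

Setting the two drawings side by side tells us which bonds have to change. C2-C7 forms, the one new bond of the step. C2-C4 drops to a single bond, C1-C7 drops to a single bond, C1-C9 rises to a double bond, and the bond from C9 to the oxygen drops to a single bond.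

The drawings leave the rest open, and a sceptic has to ask for each item. Does the path stop at an intermediate between its two ends? Where on the path does the transition state lie? How high is it? How far has C2-C7 come at a given point? On which side of the reactant minimum does the energy stand near the product end?

A height means nothing until its zero is named: what follows is electronic energy at B3LYP-D3(BJ)/def2-SVP in the gas phase wherever nothing else is named, with each barrier counted from the minimum at the reactant end of the path. A statement on how far a bond has come needs its measure too: bond orders are Wiberg bond orders in the IAO basis.

Take the climb from the reactant end. The atoms to look at are the two methylene ends, C2 and C7, the pair that has to end up bonded. In the calculation, 24% into the stretch of the path in which the bonds change, the electronic energy at B3LYP-D3(BJ)/def2-SVP in the gas phase stands at 9.5 kcal/mol above the minimum at the reactant end of the path; C2-C7 is 2.44 Å long (bond order 0.18).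

That is one point. The next demand is the position of the top, and a position needs a scale, the stretch in which the bonds change. In the calculation, the transition state lies at 47% of the stretch of the path in which the bonds change, and judged by how far the bond changes have come, the transition state is early.

How high is that top? The climb comes out as a barrier of 12.7 kcal/mol in electronic energy above the minimum at the reactant end of the path at B3LYP-D3(BJ)/def2-SVP in the gas phase. What does a second level make of the same geometry? Beside the first figure stands a barrier of 13.2 kcal/mol in electronic energy above the minimum at the reactant end of the path at ωB97M-V/def2-TZVP//B3LYP-D3(BJ)/def2-SVP in the gas phase.

Now back to the molecule, with the same pair of carbons in view. Here, 49% into the stretch of the path in which the bonds change, the electronic energy at B3LYP-D3(BJ)/def2-SVP in the gas phase stands at 12.6 kcal/mol above the minimum at the reactant end of the path; C2-C7 is 2.17 Å long (bond order 0.41).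

What has to be known next is where along the stretch the new bond reaches the midpoint of its change. C2-C7 is half changed at 57% of the stretch of the path in which the bonds change.

The last place to look lies near the product end, with the question of which side of the reactant minimum the energy stands on. There, 96% into the stretch of the path in which the bonds change, the electronic energy at B3LYP-D3(BJ)/def2-SVP in the gas phase stands at 8.5 kcal/mol below the minimum at the reactant end of the path; C2-C7 is 1.60 Å long (bond order 0.94).

One question from the start is still open: is there a stop between the two ends? The path has a single stage.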